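The bonds to be made and broken are read off `c1coc([C:1](COC/[CH:2]=[CH:3]/[CH:8]=[CH2:5])=[CH2:6])c1>>c1coc([C@:1]23COC[C@@H:2]2[CH:3]=[CH:8][CH2:5][CH2:6]3)c1`: C5-C6 and C2-C1 are new on the product side, and no atom loses its bonded partner outright. As drawn, from left to right, this step is an intramolecular Diels-Alder reaction. The reactant `[CH2:5]=[CH:8]/[CH:3]=[CH:2]/COC[C:1](=[CH2:6])c1ccco1` is an open-chain ether. One arm on its oxygen is a methylene group attached to C2, which opens the conjugated chain of four carbons C2, C3, C8 and C5, with double bonds at C3-C2 and C5-C8. The other arm is a methylene group attached to C1. C1 carries a furan ring through the ring carbon next to the furan oxygen, and it is double-bonded to the terminal methylene carbon C6. C5 is a terminal methylene carbon as well. The product `[CH:8]1=[CH:3][C@H:2]2COC[C@:1]2(c2ccco2)[CH2:6][CH2:5]1` is a fused bicyclic ether. Its six-membered carbocycle runs through C1, C2, C3, C8, C5 and C6; its five-membered ring runs through C1, C2, a methylene carbon, the oxygen and the second methylene carbon; the two rings share C2-C1. C3-C2, C5-C8 and C6-C1 each drop to a single bond, and C8-C3 rises to a double bond. In the product C1 is bonded to four carbon atoms, C2 to three carbon atoms and one hydrogen, and both are stereocentres as drawn. By reaction energy is meant the difference between the reactant and the product, each at its lowest located minimum; both levels are run on one set of geometries, from B3LYP-D3(BJ)/def2-SVP; the energies are electronic, in the gas phase. From B3LYP/def2-SVP to B3LYP-D3(BJ)/def2-SVP this step's reaction energy goes from -18.2 kcal/mol to -24.1 kcal/mol, a shift of -5.9 kcal/mol. Over 360 counted steps of this class, the median shift is -5.7 kcal/mol and eight of ten fall between -7.7 kcal/mol and -2.5 kcal/mol; this step, one of those counted, lies inside that span. With a further step of this class in hand, its reaction energy at B3LYP/def2-SVP less 5.7 kcal/mol stands for the one at B3LYP-D3(BJ)/def2-SVP, allowing 3.2 kcal/mol (how far that span reaches from its median); the margin tells how well the one level can stand in for the other in this class, not how accurate either is. On this step: -18.2 kcal/mol less 5.7 kcal/mol gives -23.9 kcal/mol; the calculation at B3LYP-D3(BJ)/def2-SVP has -24.1 kcal/mol; the difference, 0.2 kcal/mol, is inside the margin.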